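The forecaster could see the two reacting structures, the bonds that change and what was asked. It could see no number from the calculation.

The reaction as drawn is `N(Cc1c[c:1](c(NS(=O)(C)=O)cc1)[CH:9]=[CH2:8])C(=S)CCc1ccc(C(C)(C)C)cc1.F[C:4](F)F>>C(c1ccc(C(C)(C)C)cc1)CC(=S)NCc1c[c:1]([CH:9][CH2:8][C:4](F)(F)F)c(NS(C)(=O)=O)cc1`. In kind, the step is an addition of a carbon radical to the unsubstituted end of a vinyl arene. C8 is the terminal methylene carbon of the vinyl group. C9 is the other vinyl carbon and is joined to the ring carbon C1. C4 is the carbon of the trifluoromethyl radical. The C8-C4 bond forms, and C8-C9 falls to a single bond. In the product as drawn, C9 carries the unpaired electron.

How high should the barrier be, and how long the new bond at the saddle point?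

From the structures one would expect a step that gives off much energy, since a weak pi bond would be traded for a strong carbon-carbon sigma bond. The forecaster thought the fluorines would strengthen that new bond further. It expected an early transition state with the new bond long. The forecaster pictured the radical as electrophilic, with a low-lying singly occupied orbital that would interact well with the alkene. The forecaster judged the sulfonamide nitrogen to be a modest donor and the alkene to be rich enough in electrons for polar stabilization. The remote thioamide and the tert-butyl arene should matter little.

The forecaster reasoned that a barrier counted from the partners in contact would include the loss of their weak contacts. The radical might sit in a comfortable pocket near the acidic nitrogen-hydrogen or the pi face of the large substrate. The forecaster concluded that the barrier would be real on that account. It judged the forming bond to be typical of an early addition.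

Which calculation speaks to these questions? Energies are gas-phase electronic energy, measured from the complex of the two partners. The source of the geometries and energies is a neural network potential named OrbMol v2.

How large is the barrier? The addition of the radical to C8 has a 2.5 kcal/mol barrier. The blind guess of 3.0 kcal/mol for the barrier came out 0.5 kcal/mol too high. One conformer and arrangement of the partners was followed, and a lower one is not ruled out.

What energy does the whole step give off? Next comes a reaction energy of -45.7 kcal/mol between the minima at either end.

What happens to the two bonds of the vinyl arene? The three structures give C8-C9 of length 1.33 Å at the path's start, C8-C9 at 1.34 Å in the transition structure and C8-C9 at 1.50 Å at the end of the path. Beside them stand C9-C1 at 1.48 Å at the reactant end, C9-C1 at 1.47 Å at the saddle and C9-C1 at 1.40 Å at the product end of the path.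

That leaves the new bond. The optimised product has a C8-C4 length of 1.51 Å at the product end of the path, and the saddle point has C8-C4 measuring 2.51 Å at the saddle point. The forecast of 2.40 Å for C8-C4 lay 0.11 Å too short. The potential approximates ωB97M-V with def2-TZVPD.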